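Which bonds have to be made and broken in `[CH:4]#[N+:1][S-:6].C[C:3](c1cccnc1)=[CH2:2]>>C[C@:3]1(c2cccnc2)[CH:4]=[N:1][S:6][CH2:2]1`: C4-C3, S6-C2, others? The step drawn here, read from left to right, is a 1,3-dipolar cycloaddition of a nitrile sulfide to an alkene. Two bonds form, C4-C3 and S6-C2, and none breaks. What are the two molecules? The nitrile sulfide is a chain of three heavy atoms: C4 carries one hydrogen and a triple bond to N1, N1 bears the formal plus charge, and S6, singly bonded to N1, bears the formal minus charge. The alkene has a terminal methylene carbon, C2, double-bonded to C3. What sits on C3? A methyl group and a pyridine ring, joined through the ring carbon meta to the ring nitrogen. In the product, C3-C2 drops to a single bond and C4-N1 is a double bond, with no formal charge on N1 or S6. Which ring do you get? A five-membered one, running C3, C4, N1, S6, C2, with C3 as its stereocentre, drawn in one configuration. Nothing was optimised in a solvent model: the gas-phase geometries are kept, and the energy in such a model is computed on them as they are; the level is B3LYP-D3(BJ)/def2-SVP throughout, and the kind of energy is electronic; each barrier stands above the separated molecules. From the gas phase to a conductor-like polarizable continuum model of acetonitrile this step's barrier goes from 4.6 kcal/mol to 7.6 kcal/mol; that makes a shift of +3.0 kcal/mol. Looking at all 570 counted steps of this class, the median of the shifts is +2.6 kcal/mol, and +1.7 kcal/mol to +4.4 kcal/mol is the span of eight in ten; this step is one of the counted; it lies within that span. Where a further step of this class comes in, the barrier in the conductor-like model of acetonitrile is estimated as the one in the gas phase plus 2.6 kcal/mol; the margin on that is 1.8 kcal/mol, the span's greatest distance from the median; such a margin leaves the continuum model's own error aside; at 1.8 kcal/mol the margin is over half of the median's 2.6 kcal/mol: the rule says which way the barrier shifts rather than how far. With this step's own numbers the rule reads 4.6 kcal/mol plus 2.6 kcal/mol, or 7.2 kcal/mol, while the conductor-like model of acetonitrile gives 7.6 kcal/mol, so that 0.4 kcal/mol lies between the two, inside the margin; without the 2.6 kcal/mol of the rule the gap is 3.0 kcal/mol.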